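The bonds that have to be made and broken are read from the labels of `CC(C)/[CH:9]=[S+:8]/[O-:1].Fc1cccc([C:5]#[CH:6])c1>>CC(C)[C@@H:9]1[S:8][O:1][CH:6]=[C:5]1c1cccc(F)c1`. The step drawn here, read from left to right, is a 1,3-dipolar cycloaddition of a sulfine (a thiocarbonyl oxide) to an alkyne. Two bonds form, C9-C5 and O1-C6, and no atom leaves either molecule. In the sulfine `CC(C)/[CH:9]=[S+:8]/[O-:1]`, the three atoms of the dipole run in the order C9, S8, O1. C9 is double-bonded to S8 and bears one hydrogen and an isopropyl group. S8 carries a formal positive charge. O1 is joined to S8 by a single bond as drawn and carries a formal negative charge. The alkyne `[CH:6]#[C:5]c1cccc(F)c1` has C5 triple-bonded to C6. C6 is the terminal carbon and bears one hydrogen. C5 bears a phenyl ring with a fluorine atom meta to the point of attachment. As drawn, the carbon end of the sulfine, C9, meets the aryl-bearing alkyne carbon C5, and the oxygen end, O1, meets the hydrogen-bearing carbon C6. C9-S8 drops to a single bond. C5-C6 drops from a triple to a double bond. At the saddle point the reacting atoms C9, S8, O1, C6 and C5 form a ring of five atoms. The product `CC(C)[C@@H:9]1[S:8][O:1][CH:6]=[C:5]1c1cccc(F)c1` holds a new five-membered ring that contains one carbon-carbon double bond and carries no formal charges. C9 is now a stereocentre with a defined configuration as drawn, bearing its hydrogen, its isopropyl group, S8 and C5. Counted from the separated molecules: electronic energies, gas phase, geometries from B3LYP-D3(BJ)/def2-SVP throughout. From M06-2X/def2-TZVP to ωB97M-V/def2-TZVP this step's barrier goes from 21.0 kcal/mol to 20.7 kcal/mol: by -0.3 kcal/mol. That move has a median of -0.5 kcal/mol in its class (511 steps computed alike) and runs from -1.1 kcal/mol to +0.2 kcal/mol in eight of ten: this step lies inside that span. Between M06-2X/def2-TZVP and ωB97M-V/def2-TZVP the class's median move is small, -0.5 kcal/mol: on a next step of this class computed alike it is the allowance that counts: 0.7 kcal/mol around the barrier at M06-2X/def2-TZVP with the median added, as in eight of ten or more of these steps. For this step too the sum came within the allowance: 20.5 kcal/mol, 0.2 kcal/mol from its barrier at ωB97M-V/def2-TZVP.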